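In `CC(C)/[CH:2]=[CH:7]/[CH2:1][S:6][C:8]#[N:3]>>CC(C)[C@@H:2]([CH:7]=[CH2:1])[N:3]=[C:8]=[S:6]`, one bond has to be made, N3-C2, and one has to be broken, S6-C1. The nitrogen at the end of the cyano group must reach C2, the alkene carbon that carries the isopropyl group, and the sulfur must part from the methylene carbon C1.

The remaining bonds of the chain have to change with them. As drawn, C7-C2 drops to a single bond and C1-C7 rises to a double bond. C8-S6 rises to a double bond, and N3-C8 goes from a triple bond to a double bond. At the transition state, N3, C8, S6, C1, C7 and C2 form a ring of six atoms. As drawn, from left to right, this step is a [3,3]-sigmatropic rearrangement of an allylic cyanate or thiocyanate to an isocyanate or isothiocyanate.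

What remains open can be put as plain questions. How high is the saddle point of this step? What happens to that height when other levels are applied to the same structures? Does a continuum around the molecule move it? And where does the path end?

Take the height of the saddle point. The setting, unless another is named: electronic energy, ωB97M-V/def2-TZVP//B3LYP-D3(BJ)/def2-SVP, the gas phase, with a barrier measured from the reactant at its lowest located minimum. For this step, the calculation arrives at a 25.4 kcal/mol barrier above the reactant at its lowest located minimum, in electronic energy at ωB97M-V/def2-TZVP//B3LYP-D3(BJ)/def2-SVP in the gas phase.

Is that the only height that these structures can carry? Keeping the structures of the saddle point and of the minima on both sides as B3LYP-D3(BJ)/def2-SVP gave them, the barrier in electronic energy above the reactant at its lowest located minimum in the gas phase is 17.0 kcal/mol at B3LYP-D3(BJ)/def2-SVP, 23.7 kcal/mol at M06-2X/6-311+G(d,p), 24.2 kcal/mol at ωB97X-D/6-311+G(d,p), 25.7 kcal/mol at ωB97X-D/def2-TZVP and 25.4 kcal/mol at ωB97M-V/def2-TZVP.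

How do those values stand against the level that supplied the geometries? Three shifts settle this. Taking the first of them, set against B3LYP-D3(BJ)/def2-SVP, M06-2X/6-311+G(d,p)//B3LYP-D3(BJ)/def2-SVP raises the barrier, counted from the reactant at its lowest located minimum, by 6.7 kcal/mol; both barriers are in electronic energy in the gas phase. Turning to the second, set against B3LYP-D3(BJ)/def2-SVP, ωB97X-D/6-311+G(d,p)//B3LYP-D3(BJ)/def2-SVP raises the barrier, counted from the reactant at its lowest located minimum, by 7.2 kcal/mol; both barriers are in electronic energy in the gas phase. For the third, set against B3LYP-D3(BJ)/def2-SVP, ωB97X-D/def2-TZVP//B3LYP-D3(BJ)/def2-SVP raises the barrier, counted from the reactant at its lowest located minimum, by 8.7 kcal/mol; both barriers are in electronic energy in the gas phase.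

Does a surrounding continuum move the barrier? Start with one solvent and one model: going from the gas phase to a conductor-like polarizable continuum model of acetonitrile at B3LYP-D3(BJ)/def2-SVP, in electronic energy, moves the barrier, counted from the reactant at its lowest located minimum, by 0.3 kcal/mol: the two values count as about the same. Changing the model for that solvent, going from the gas phase to the SMD (solvation model based on density) continuum model of acetonitrile at B3LYP-D3(BJ)/def2-SVP, in electronic energy, moves the barrier, counted from the reactant at its lowest located minimum, by 0.5 kcal/mol: the two values count as about the same. The second solvent comes next, and going from the gas phase to a conductor-like polarizable continuum model of toluene at B3LYP-D3(BJ)/def2-SVP, in electronic energy, moves the barrier, counted from the reactant at its lowest located minimum, by 0.2 kcal/mol: the two values count as about the same. With its other model, going from the gas phase to the SMD (solvation model based on density) continuum model of toluene at B3LYP-D3(BJ)/def2-SVP, in electronic energy, moves the barrier, counted from the reactant at its lowest located minimum, by 0.4 kcal/mol: the two values count as about the same.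

Where does the step lead, once the isothiocyanate `C=C[C@@H](N=C=S)C(C)C` is reached? The step shows a -10.3 kcal/mol reaction energy between the minima at the two ends of the path, in electronic energy at B3LYP-D3(BJ)/def2-SVP in the gas phase. The step also shows a -3.3 kcal/mol reaction energy between the minima at the two ends of the path, in electronic energy at ωB97M-V/def2-TZVP//B3LYP-D3(BJ)/def2-SVP in the gas phase.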